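Bonds to make and break, read off `[BH3-:3][NH3+:7].C/[N:8]=[CH:5]/c1cccc(OC(F)(F)F)c1>>[BH2:3][NH2:7].C[NH:8][CH2:5]c1cccc(OC(F)(F)F)c1`: H7-N8 and H3-C5 form, H7-N7 and B3-H3 break. As drawn, from left to right, this step is a transfer of two hydrogens from an amine borane to an imine. The amine borane is `[BH3-:3][NH3+:7]`: B3 and N7 are bonded to each other, B3 carries three hydrogens, H3 among them, and N7 carries three, H7 among them. As drawn, B3 has a formal negative charge and N7 a formal positive one, and the molecule as a whole is neutral. The imine is `C/[N:8]=[CH:5]/c1cccc(OC(F)(F)F)c1`. N8 bears a methyl group and no hydrogen; C5 bears one hydrogen and a benzene ring. That ring has six carbons and one further substituent, a trifluoromethoxy group, meta to the carbon that links the ring to the imine. No bond in the methyl group, the ring or the trifluoromethoxy group changes. Each transferred hydrogen comes off a different atom of the amine borane and ends on a different atom of the imine: H3 goes from boron to C5, H7 from nitrogen to N8. C5-N8 drops to a single bond. New in `C[NH:8][CH2:5]c1cccc(OC(F)(F)F)c1` are H3-C5 and H7-N8: C5 now bears two hydrogens, and N8 bears one hydrogen beside its methyl group. The other product, `[BH2:3][NH2:7]`, carries no formal charges and has two hydrogens on B3 and two on N7. Counted from the separated molecules: electronic energies, gas phase, geometries from B3LYP-D3(BJ)/def2-SVP throughout. -8.3 kcal/mol: by so much this step's barrier moves from B3LYP/def2-SVP, 14.2 kcal/mol, to B3LYP-D3(BJ)/def2-SVP, 5.9 kcal/mol. That move has a median of -7.4 kcal/mol in its class (52 steps computed alike) and runs from -8.0 kcal/mol to -6.5 kcal/mol in eight of ten: this step lies under the lower end of that span. Add the class's median to a barrier at B3LYP/def2-SVP: in eight of ten or more of these steps the sum lay within 0.9 kcal/mol of the barrier at B3LYP-D3(BJ)/def2-SVP; on a next step of the class allow for as much. This step's own sum, 6.8 kcal/mol, misses its barrier at B3LYP-D3(BJ)/def2-SVP by 0.9 kcal/mol: within the allowance; the allowance is the longer of the span's two sides, so a step beyond the span's nearer end can still lie within the allowance; with nothing added the two barriers lie 8.3 kcal/mol apart; this step is itself among the 52 steps counted. B3LYP-D3(BJ)/def2-SVP puts this step's barrier too low: on the same geometries ωB97M-V/def2-TZVP gives 13.5 kcal/mol.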